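`Fc1ccccc1[C:7]1=[CH:4][C@@H:8]2[CH:9]=[CH:2][C@H:6]1[CH2:10][CH2:1]2`

Question: what does the step below do at its labelled atoms, and where does its computed barrier stand within its class? An ortho-fluorophenyl group sits on C7, a ring carbon directly bonded to the bridgehead C6, in the reaction `Fc1ccccc1[C:7]1=[CH:4][C@@H:8]2[CH:9]=[CH:2][C@H:6]1[CH2:10][CH2:1]2>>Fc1ccccc1-[c:7]1[cH:4][cH:8][cH:9][cH:2][cH:6]1.[CH2:10]=[CH2:1]`. The step drawn here, read from left to right, is a retro-Diels-Alder loss of an alkene from a bicyclooctadiene to an arene.

The reactant is a bicyclic diene: its two bridgehead carbons, C6 and C8, each carry one hydrogen and are joined by three bridges of two carbons each, namely the C4-C7 double bond, the C2-C9 double bond and the saturated C10-C1 bridge. C4, C2 and C9 each hold one hydrogen, and C1 and C10 are methylene carbons. The two bonds that tie the saturated bridge to the bridgeheads are the ones that are lost: C8-C1 breaks and C6-C10 breaks. C10-C1 rises to a double bond, and these two carbons with their four hydrogens make up ethene, the second product. The six carbons C7, C4, C8, C9, C2 and C6 make up the new benzene ring of the other product, ortho-fluorobiphenyl. C8-C4, C8-C9, C7-C6 and C6-C2, single bonds as drawn in the reactant, gain double-bond character, and C4-C7 and C2-C9, double as drawn there, become bonds of the arene ring.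

As its zero a barrier has the reactant at its lowest located minimum; every structure stays as optimised in the gas phase; a solvent model changes the energy alone; one level serves throughout, B3LYP-D3(BJ)/def2-SVP, and the energies are electronic. This step has a barrier of 30.1 kcal/mol in the gas phase and one of 29.7 kcal/mol in a conductor-like polarizable continuum model of toluene, a shift of -0.4 kcal/mol with the change of medium. Taking the 158 counted steps of the class together, eight of ten shifts lie from -0.6 kcal/mol to -0.1 kcal/mol, around a median of -0.4 kcal/mol; this step is one of the counted; it lies within that span. Where a further step of this class comes in, the class's rule gives that step's barrier in the conductor-like model of toluene as the one in the gas phase less 0.4 kcal/mol; the margin on that is 0.3 kcal/mol, the farthest that the span runs from its median; such a margin leaves the continuum model's own error aside; the margin of this class is larger than half of its median shift (0.3 kcal/mol against 0.4 kcal/mol): in eight of ten counted steps the barrier shifts the same way, by -0.6 kcal/mol at one end and -0.1 kcal/mol at the other. For the step at hand, 30.1 kcal/mol less 0.4 kcal/mol gives 29.7 kcal/mol, the very value computed in the conductor-like model of toluene, to the tenth; the barrier in the gas phase, left as it is, lies 0.4 kcal/mol from the value computed in the conductor-like model of toluene.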